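Seeing `[CH2:7]=[CH:1]C(=C)[C:4](N)([OH:9])[OH:6]` set beside `C=C([C:4](N)=[O:6])[CH:1]([CH3:7])[OH:9]`, the forecaster thought of a cyclic hand-over of two groups. The drawn structures say what has to happen. C4 carries an amino group and two hydroxyl groups, and a vinyl group made of C1 and C7 sits on the neighbouring carbon. C4-O9 breaks and C1-O9 forms, so one hydroxyl group moves from carbon to carbon. O6-H6 breaks and C7-H6 forms, so the hydrogen of the other hydroxyl group ends on the terminal carbon. The reacting atoms C1, O9, C4, O6, H6 and C7 form a ring of six atoms.

The forecaster reasoned that moving an oxygen between two carbons would cost more than a plain hydrogen shift. It reasoned that C4-O9 would have to stretch a good way before C1 could receive the oxygen, and that the lone pairs on oxygen would be poorly aligned with the vinyl group. The forecaster thought the amino group would help by pushing electron density toward the departing oxygen. The forecaster judged the product to be the more stable side, and it expected the hydrogen transfer to be noticeably advanced at the saddle point. To the forecaster the transition state as a whole should be central.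

What has to be known first is where the atoms stand at the saddle point. How close has O9 come to its new carbon? The optimised structure has C1-O9 at 1.94 Å at the transition state, against C1-O9 at 1.41 Å at the product end of the path. On that distance, the blind forecast of 2.05 Å for C1-O9 at the transition state came out 0.11 Å too long, which counts as a hit. And how far has the hydrogen left O6? The bond starts with O6-H6 at 0.97 Å at the reactant end of the path, and the saddle point shows O6-H6 at 1.13 Å at the transition state. The forecast of 1.25 Å for O6-H6 came out 0.12 Å too long, which counts as a hit. The two remaining bonds complete the ring, with C4-O9 at 2.07 Å and C7-H6 at 1.57 Å.

Which motion carries the molecule over the top? The saddle point has a single imaginary frequency of 997i cm-1; in it C7-H6 makes up 56% of the stretching of the four forming and breaking bonds in the imaginary mode, and O6-H6 makes up 40% of the stretching of the four forming and breaking bonds in the imaginary mode.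

Lengths alone do not say how far each bond has changed. A convention is needed here: charges are IAO charges and bond orders are Wiberg bond orders in the IAO basis, at B3LYP-D3(BJ)/def2-SVP. For the breaking carbon-oxygen bond, C4-O9 stands at 71% of its change in bond order at the transition state, and for the forming one, C1-O9 stands at 44% of its change in bond order. For the hydrogen, O6-H6 stands at 38% of its change in bond order, while C7-H6 stands at 32% of its change in bond order. Over the whole ring, on average the four forming and breaking bonds stand at 46% of their change in bond order. As for the place of the saddle point, the blind forecast that the transition state would be central holds: this is a central transition state.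

How high is the climb? One more convention comes before any energy: what follows is electronic energy at ωB97M-V/def2-TZVP on geometries from B3LYP-D3(BJ)/def2-SVP in the gas phase wherever nothing else is named, with each barrier counted from the minimum at the reactant end of the path. The reaction ends with a reaction energy in electronic energy between the minima at the two ends of the path at ωB97M-V/def2-TZVP//B3LYP-D3(BJ)/def2-SVP in the gas phase that comes to -23.5 kcal/mol. Does the choice of functional matter? The geometry level itself gives a 53.6 kcal/mol barrier in electronic energy above the minimum at the reactant end of the path at B3LYP-D3(BJ)/def2-SVP in the gas phase. A second functional yields a 64.2 kcal/mol barrier in electronic energy above the minimum at the reactant end of the path at M06-2X/def2-TZVP//B3LYP-D3(BJ)/def2-SVP in the gas phase. The reference value is a 59.6 kcal/mol barrier in electronic energy above the minimum at the reactant end of the path at ωB97M-V/def2-TZVP//B3LYP-D3(BJ)/def2-SVP in the gas phase. Set against this, the blind forecast of 36.0 kcal/mol for the barrier in electronic energy above the minimum at the reactant end of the path at ωB97M-V/def2-TZVP//B3LYP-D3(BJ)/def2-SVP in the gas phase came out 23.6 kcal/mol too low.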